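`COC(=O)[C:1]1=[C:8](C)[C@@H:9]2[CH:7]=[CH:11][C@H:5]1[CH2:4][CH2:6]2`

Note to self, drawing only: the ester group sits on C1 and a methyl group on C8, the two ends of one ring double bond, in `COC(=O)[C:1]1=[C:8](C)[C@@H:9]2[CH:7]=[CH:11][C@H:5]1[CH2:4][CH2:6]2>>COC(=O)[c:1]1[c:8](C)[cH:9][cH:7][cH:11][cH:5]1.[CH2:4]=[CH2:6]`. As drawn, from left to right, this step is a retro-Diels-Alder loss of an alkene from a bicyclooctadiene to an arene.

The left side is a single bicyclic molecule. Its bridgeheads are C9 and C5, each carrying one hydrogen. Three bridges join them: C8-C1, the double bond with the methyl and ester groups; C11-C7, a double bond with one hydrogen on each carbon; and C4-C6, two methylene groups joined by a single bond. C8 is bonded to C9 and C1 to C5, which puts the methyl group next to one bridgehead and the ester group next to the other. C6 is bonded to C9 and C4 to C5.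

The right side is two molecules: ethene, made of C4 and C6, and an arene, a methyl benzoate with its methyl group on the ring carbon next to the ester-bearing one. Two bonds break, C9-C6 and C5-C4. C4-C6 rises to a double bond. No two atoms that were apart on the left are joined on the right. C8-C1 and C11-C7, drawn double on the left, are arene ring bonds on the right, as are C9-C8, C9-C7, C1-C5 and C5-C11, drawn single on the left.

Electronic energies in the gas phase are used throughout; by reaction energy is meant the difference between the separate, relaxed molecules of the two sides; both levels are run on one set of geometries, from B3LYP-D3(BJ)/def2-SVP. For this step the calculation gives a reaction energy of 1.4 kcal/mol at B3LYP-D3(BJ)/def2-SVP and of 4.6 kcal/mol at ωB97M-V/def2-TZVP, a shift of +3.2 kcal/mol. Over 149 counted steps of this class, the same change of level shifts the reaction energy by +3.6 kcal/mol in the median, by +2.4 kcal/mol to +5.3 kcal/mol in eight of ten; among those counted, this step lies inside that span. As to a further step of the class, the reaction energy at ωB97M-V/def2-TZVP is estimated as the one at B3LYP-D3(BJ)/def2-SVP plus 3.6 kcal/mol, give or take 1.7 kcal/mol (how far that span reaches from its median); the margin tells how well the one level can stand in for the other in this class, not how accurate either is. Worked on this step, 1.4 kcal/mol plus 3.6 kcal/mol makes 5.0 kcal/mol, against 4.6 kcal/mol at ωB97M-V/def2-TZVP, 0.4 kcal/mol away, inside the margin.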